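Look at the groups on the ring of the tert-butyl member, `CC(C)(C)[C:9]1=[C:8](C)[CH2:6]O[CH2:1]1`. The ring as drawn has five atoms, one of them oxygen. C1 and C6 flank that oxygen, and C8 and C9 share the ring double bond. C8 carries a methyl group and C9 carries the tert-butyl group. The other member, `C[C:8]1=[C:9](c2ccccn2)[CH2:1]O[CH2:6]1`, has a 2-pyridyl group on C9 and is the same everywhere else. The reaction as drawn is `CC(C)(C)[C:9]1=[C:8](C)[CH2:6]O[CH2:1]1>>CC(C)(C)[c:9]1[c:8](C)[cH:6]o[cH:1]1.[H][H]`. H1 leaves C1, H6 leaves C6, and the two hydrogens depart as H1-H6, a hydrogen molecule. In the furan as drawn, C1-C9 and C8-C6 each rise to a double bond, and C9-C8 drops to a single bond. The group that changes carries no reacting hydrogen. It stands one atom away from C1, on C9.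

The forecaster reasoned that the 2-pyridyl group would conjugate with the ring. It expected this conjugation to extend into the pyridine as the ring took on furan character. The forecaster expected only weak donation from the tert-butyl group, and it reasoned that this donation would stay flat along the path. The forecaster concluded that the 2-pyridyl member would have the lower barrier, and it guessed a figure for the gap.

Unless something else is named, an energy here is an electronic energy at ωB97M-V/def2-TZVP on geometries from B3LYP-D3(BJ)/def2-SVP in the gas phase, and a barrier is counted from the reactant at its lowest located minimum. The blind forecast that the 2-pyridyl member would have the lower barrier does not hold: the barrier in electronic energy above the reactant at its lowest located minimum at ωB97M-V/def2-TZVP//B3LYP-D3(BJ)/def2-SVP in the gas phase for the tert-butyl member, 52.9 kcal/mol, is lower than that for the 2-pyridyl member, 54.3 kcal/mol. On the size of the gap, the blind forecast of 1.5 kcal/mol for the gap by which the 2-pyridyl member would lie below the other, both barriers taken in electronic energy above the reactant at its lowest located minimum at ωB97M-V/def2-TZVP//B3LYP-D3(BJ)/def2-SVP in the gas phase, came out 2.9 kcal/mol too large. The barrier in electronic energy above the reactant at its lowest located minimum at ωB97M-V/def2-TZVP//B3LYP-D3(BJ)/def2-SVP in the gas phase of the tert-butyl member lies 1.4 kcal/mol below that of the 2-pyridyl member.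

Now the transition states. The changed group stands next to C1, and the bond to ask about there is H1-C1. Its counterpart across the oxygen is C6-H6. For the tert-butyl member, H1-C1 at the transition state of the tert-butyl member, 1.51 Å, and C6-H6, 1.50 Å, are about the same. For the 2-pyridyl member, H1-C1 at the transition state of the 2-pyridyl member, 1.50 Å, and C6-H6, 1.52 Å, are about the same.

The bond orders are of Wiberg's kind, in the IAO basis, at B3LYP-D3(BJ)/def2-SVP. At the transition state of the tert-butyl member, H1-C1 and C6-H6 are about equally far along, and C6-H6 and H1-C1 are about equally far along at the transition state of the 2-pyridyl member. Along the path, the transition state is central in both members. For H1-H6 and the two breaking bonds, the two members are about the same in the H1-H6 distance, the H1-C1 distance, the C6-H6 distance, the share of its change in bond order that H1-H6 has made, the share of its change in bond order that H1-C1 has made and the share of its change in bond order that C6-H6 has made, all at the transition state.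

The step ends at the furan and the hydrogen molecule, and for that end point the reaction energy in electronic energy between the separate, relaxed molecules of the two sides at ωB97M-V/def2-TZVP//B3LYP-D3(BJ)/def2-SVP in the gas phase for the tert-butyl member, 13.5 kcal/mol, is lower than that for the 2-pyridyl member, 15.8 kcal/mol. Last, for the barrier once more, the barrier in electronic energy above the reactant at its lowest located minimum at B3LYP-D3(BJ)/def2-SVP in the gas phase for the tert-butyl member, 50.3 kcal/mol, is lower than that for the 2-pyridyl member, 51.7 kcal/mol.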